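Notes to self, one step to keep in my head: `C/[N+:5]([CH2-:2])=[CH:7]/[C:1](C)=O.COB(OC)[C:8]#[CH:3]>>COB(OC)[C:8]1=[CH:3][CH2:2][N:5](C)[C@@H:7]1[C:1](C)=O`.

On seeing the structures the forecaster reasoned that the bare methylene end C2 would carry the nucleophilic character. The step drawn here, read from left to right, is a 1,3-dipolar cycloaddition of an azomethine ylide to an alkyne. Partner A is `[CH2-:2]/[N+:5](C)=[CH:7]\[C:1](C)=O`, which bears C1, C2, N5 and C7, and partner B is `[CH:3]#[C:8]B(OC)OC`, which bears C3 and C8.

Reading the drawing: C2 and C7 both sit on N5, C7 also carries the acetyl group, C8 carries the dimethoxyboryl group, and C3 carries a hydrogen. Partner A has its formal plus on N5 and its formal minus on C2. Two bonds form, C2-C3 and C7-C8. The product holds a five-membered ring. The triple bond of partner B appears as a double bond in that product, and the N5-C7 double bond of partner A as a single bond.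

The forecaster argued that the acetyl group on C7 would pull the negative charge of the dipole toward the carbonyl oxygen and dampen C7 as a donor. It expected the boron on C8 to make C3 the better electrophilic site. It reasoned that bonding at C3 would build negative charge on C8, where the vacant orbital of boron could accept it. It expected the two methoxy groups to temper that acceptance. The forecaster concluded that C2-C3 would run ahead of C7-C8 and be the shorter of the two at the transition state.

For the barrier, the forecaster judged that partner A would be a high-energy dipole with a small frontier-orbital gap toward the alkyne. The forecaster reasoned that boron would pull the barrier down, while it expected the acetyl group to push the barrier up by stabilising partner A. The forecaster inferred that an exothermic ring closure would place the transition state early, with both forming bonds still long. It expected the alkyne to have only begun to bend.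

Now the calculation, geometry before energy. The saddle point is s-cis: the oxygen of the carbonyl group on C7 lies on the same side of its bond to C7 as the double bond to N5.

Take C2-C3, where the optimised structure has C2-C3 at 2.13 Å at the transition state. The forecast of 2.18 Å for C2-C3 was 0.05 Å too long, which counts as a hit. Then the other new bond: the same structure has C7-C8 at 2.78 Å. The forecast of 2.48 Å for C7-C8 was 0.30 Å too short. For scale, the closed ring has C2-C3 at 1.50 Å at the product end of the path and C7-C8 at 1.51 Å.

By bond order is meant the Wiberg bond order in the IAO basis, by charge the IAO charge, at B3LYP-D3(BJ)/def2-SVP. The saddle point has a bond order of 0.36 for C2-C3 at the transition state beside a bond order of 0.13 for C7-C8. Around the new bonds, the same structure carries a bond order of 2.53 for C8-C3, a bond order of 1.35 for C2-N5 and a bond order of 1.17 for C7-C1.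

How far along is the step at this point? C2-C3 has made 34% of its change in bond order, and C7-C8 has made 13% of its change in bond order. On average the two forming bonds stand at 24% of their change in bond order. The blind forecast that the transition state would be early holds: the transition state is early. At the transition state, C2-C3 is further along than C7-C8, and along the path the bonds change in one stage.

That leaves the energy. Barriers are counted from the separated molecules; unless something else is named they are given in enthalpy, in the gas phase, at ωB97M-V/def2-TZVP//B3LYP-D3(BJ)/def2-SVP.

The price of reshaping comes next: the electronic distortion energy of partner A at B3LYP-D3(BJ)/def2-SVP in the gas phase, 8.2 kcal/mol, is larger than that of partner B, 6.7 kcal/mol. Once reshaped, the two partners meet with an electronic interaction energy of -20.8 kcal/mol between the two distorted partners at the transition state at B3LYP-D3(BJ)/def2-SVP in the gas phase. For the step as a whole, the calculation gives a -62.9 kcal/mol reaction energy in enthalpy between the separate, relaxed molecules of the two sides at ωB97M-V/def2-TZVP//B3LYP-D3(BJ)/def2-SVP in the gas phase.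

Partners that gather into a complex then face a 9.3 kcal/mol barrier in enthalpy above the complex of the two partners at ωB97M-V/def2-TZVP//B3LYP-D3(BJ)/def2-SVP in the gas phase. The last energy here is a 1.2 kcal/mol barrier in enthalpy above the separated molecules at ωB97M-V/def2-TZVP//B3LYP-D3(BJ)/def2-SVP in the gas phase. The blind forecast of 9.5 kcal/mol for the barrier in enthalpy above the separated molecules at ωB97M-V/def2-TZVP//B3LYP-D3(BJ)/def2-SVP in the gas phase was 8.3 kcal/mol too high.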